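What has to be made and broken in `N[C@H:3]([C:7](=O)O)[C@H:1](O)[CH3:4]>>N/[CH:3]=[CH:1]/O.O=[C:7](O)[CH3:4]`? C4-C7 forms, C3-C7 breaks and C1-C4 breaks. The steps classed with this one are steps that start from one molecule, taken from two public data sets and computed anew; they share one pattern of bonds with it: a carbon-carbon bond forms, two carbon-carbon bonds break and a carbon-carbon single bond becomes a double bond. Membership goes by the changing bonds and by which of them share an atom, not by what else the molecule bears; the largest member has 10 non-hydrogen atoms. Now look at your molecule. The reactant is a stereoisomer of threonine, an open chain of four carbons in the order C4, C1, C3, C7. C4 is a methyl carbon. C1 bears a hydroxy group and one hydrogen, C3 bears an amino group and one hydrogen, and both are stereocentres as drawn. C7 is the carbon of the carboxylic acid group, with its carbonyl oxygen and its hydroxy group. Which atoms make up the ring at the saddle point? C1, C3, C7 and C4, the reacting atoms, form a ring of four atoms there. What do you have at the end? Two molecules. The methyl carbon C4 is now bonded to C7, which gives acetic acid. C3-C1 rises to a double bond, and the second product is an alkene: C3 bears the amino group and one hydrogen, C1 the hydroxy group and one hydrogen. The two barriers told here count from the minimum at the reactant end of the path; in this class one molecule passes through the saddle point; all at B3LYP-D3(BJ)/def2-SVP in the gas phase, the geometries and harmonic frequencies too. The zero-point energy is the vibrational energy left at absolute zero; the saddle point's share less the starting point's is added to the electronic barrier. For this step the calculation gives 87.8 kcal/mol in electronic energy and 84.5 kcal/mol with zero-point energy: its correction is -3.3 kcal/mol. 406 steps counted for the class: a median correction of -2.8 kcal/mol, four in five between -3.8 kcal/mol and -2.0 kcal/mol; this step's correction lies inside that range. With 2.8 kcal/mol taken off, the electronic barrier met the barrier with zero-point energy within 1.0 kcal/mol in at least four of five counted steps; the same serves for a further step of the class. 87.8 kcal/mol less 2.8 kcal/mol leaves 85.0 kcal/mol; computed: 84.5 kcal/mol; the gap, 0.5 kcal/mol, lies inside the margin.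

How often such an estimate holds was counted on some computed cases of the class; for further cases it may hold less often.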